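I start from the drawing. Here is the step: `CO[c:6]1nc[cH:5][n:8][n:3]1.COC(C)(C)[C:1]#[CH:7]>>COC(C)(C)[c:1]1[cH:5]cn[c:6](OC)[cH:7]1.[N:8]#[N:3]`. I look at the reacting atoms one by one. C6 carries the methoxy group and is bonded to N3 and to the unlabelled ring nitrogen. C5 carries a hydrogen and is bonded to N8. N3 and N8 are neighbours in the ring. On the alkyne, C7 is the terminal carbon with its hydrogen. C1 carries a carbon that bears two methyl groups and a methoxy group. Now I pair the atoms. C6-C7 forms and C5-C1 forms. C6-N3 breaks and N8-C5 breaks. N3 and N8 leave as dinitrogen. The new ring holds C1, C5, C6 and C7, and the unlabelled nitrogen stays in it. The methoxy group stays on C6, and the other group stays on C1.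

My questions are set. What kind of step is this? How high is its barrier? How far does that number move when only the method changes? How far does it move when a continuum surrounds the molecules? And how far down does the path go at its end?

The step drawn here, read from left to right, is a Diels-Alder reaction of a triazine or pyridazine with an alkyne in which dinitrogen leaves in the same kinetic step. From the saddle point the path followed at this level leads down to the aromatic ring and dinitrogen and passes the bicyclic adduct's geometry without stopping at a minimum.

I fix my terms now: unless something else is named, an energy here is an electronic energy at ωB97M-V/def2-TZVP on geometries from B3LYP-D3(BJ)/def2-SVP in the gas phase and a barrier is counted from the separated molecules. The climb comes to a barrier of 22.9 kcal/mol above the separated molecules, in electronic energy at ωB97M-V/def2-TZVP//B3LYP-D3(BJ)/def2-SVP in the gas phase.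

That is one number for one saddle point. I keep the structures and swap the method. Level after level on the same structures (the saddle point and the minima on both sides, from B3LYP-D3(BJ)/def2-SVP), the barrier in electronic energy above the separated molecules in the gas phase reads 19.0 kcal/mol at B3LYP-D3(BJ)/def2-SVP, 28.9 kcal/mol at B3LYP/6-31G(d), 15.6 kcal/mol at PBE0-D3(BJ)/def2-SVP, 21.8 kcal/mol at ωB97X-D/def2-SVP and 22.9 kcal/mol at ωB97M-V/def2-TZVP.

Now I take the methods one at a time. I begin with the one that stands apart from the geometry's own level by its basis and its missing dispersion term in the name: set against B3LYP-D3(BJ)/def2-SVP, B3LYP/6-31G(d)//B3LYP-D3(BJ)/def2-SVP raises the barrier, counted from the separated molecules, by 9.9 kcal/mol; both barriers are in electronic energy in the gas phase. Next, set against B3LYP-D3(BJ)/def2-SVP, PBE0-D3(BJ)/def2-SVP//B3LYP-D3(BJ)/def2-SVP lowers the barrier, counted from the separated molecules, by 3.4 kcal/mol; both barriers are in electronic energy in the gas phase. Then, set against B3LYP-D3(BJ)/def2-SVP, ωB97X-D/def2-SVP//B3LYP-D3(BJ)/def2-SVP raises the barrier, counted from the separated molecules, by 2.8 kcal/mol; both barriers are in electronic energy in the gas phase.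

The surroundings come last. I go through the continuum models one by one. The barrier, counted from the separated molecules, rises by 1.4 kcal/mol on the way from the gas phase into a conductor-like polarizable continuum model of acetonitrile, at B3LYP-D3(BJ)/def2-SVP, in electronic energy. On to the second model of that solvent: the barrier, counted from the separated molecules, rises by 2.3 kcal/mol on the way from the gas phase into the SMD (solvation model based on density) continuum model of acetonitrile, at B3LYP-D3(BJ)/def2-SVP, in electronic energy. I change the solvent now. The barrier, counted from the separated molecules, moves by 0.9 kcal/mol on the way from the gas phase into a conductor-like polarizable continuum model of toluene, at B3LYP-D3(BJ)/def2-SVP, in electronic energy: the two values count as about the same. Its second model comes next: the barrier, counted from the separated molecules, rises by 2.3 kcal/mol on the way from the gas phase into the SMD (solvation model based on density) continuum model of toluene, at B3LYP-D3(BJ)/def2-SVP, in electronic energy.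

Now the end of the path. The path has a -94.1 kcal/mol reaction energy between the minima at the two ends of the path, in electronic energy at B3LYP-D3(BJ)/def2-SVP in the gas phase. The step has a -97.4 kcal/mol reaction energy between the minima at the two ends of the path, in electronic energy at ωB97M-V/def2-TZVP//B3LYP-D3(BJ)/def2-SVP in the gas phase.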